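The forecaster could see the drawn structures and the bonds that change, and it could see no number of the calculation. The step as drawn is `C[C:7]1=[C:2](Br)[C@@H:5]2[O:1][C:8](=O)[C@@:10]1(C(F)(F)F)[CH:11]=[CH:6]2>>O=[C:8]=[O:1].C[c:7]1[c:10](C(F)(F)F)[cH:11][cH:6][cH:5][c:2]1Br`. As drawn, from left to right, this step is a retro-Diels-Alder loss of carbon dioxide from the bicyclic adduct of a 2-pyrone and an alkyne.

What does the drawing show? The reactant is a bicycle: a six-membered carbon ring spanned by a lactone bridge. In that ring C7-C2 and C11-C6 are drawn double. C2 bears the bromine, C7 the methyl group and C10 the trifluoromethyl group. C5 carries the bridge oxygen O1, and C10 carries the carbonyl carbon C8. Two bonds break as drawn, C10-C8 and C5-O1. The bridge leaves as carbon dioxide, `O=C=O`, and the carbon ring remains as the arene `Cc1c(Br)cccc1C(F)(F)F`.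

What should the transition state look like from these structures alone? The forecaster reasoned that the step would release a great deal of energy because an aromatic ring and carbon dioxide both form from the bicycle. It concluded that the transition state would be early. The forecaster expected both bridge bonds to be stretched only moderately at that point. The forecaster judged C5-O1 to be the weaker bond. The forecaster thought C10-C8 the stiffer bond, and it reasoned that the trifluoromethyl group would discourage positive character at C10. That bond was expected to stay comparatively short.

What barrier should stand in the way? The forecaster assumed that the extrusion would need heat, and it thought that stabilization from the new ring would lower the barrier somewhat.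

The first question for the calculation is how the bridge stretches. The carbon-carbon side starts from C10-C8 measuring 1.56 Å at the reactant end of the path and arrives at C10-C8 measuring 1.81 Å at the transition state. The forecast of 2.12 Å for C10-C8 was 0.31 Å too long. The carbon-oxygen side runs from C5-O1 measuring 1.46 Å at the reactant end of the path to C5-O1 measuring 1.91 Å at the transition state. The forecast of 2.22 Å for C5-O1 was 0.31 Å too long.

The next question is how far the whole framework has moved at the saddle point. Bond orders are Wiberg bond orders in the IAO basis and charges are IAO charges, at B3LYP-D3(BJ)/def2-SVP. The two bridge bonds come to a bond order of 0.60 for C10-C8 at the transition state and a bond order of 0.44 for C5-O1. The departing carbon dioxide unit has a bond order of 1.42 for O1-C8. The two bonds drawn double in the ring show a bond order of 1.71 for C11-C6 and a bond order of 1.63 for C7-C2. Their neighbours in the ring show a bond order of 1.16 for C6-C5 and a bond order of 1.16 for C5-C2, and on the other side of the ring a bond order of 1.10 for C10-C11 and a bond order of 1.06 for C10-C7. Measured as progress, C10-C8 stands at 32% of its change in bond order, and C5-O1 stands at 50% of its change in bond order. On average the two breaking bonds stand at 41% of their change in bond order. The blind forecast that the transition state would be early does not hold: the saddle point is central.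

That leaves the energy. Barriers are counted from the minimum at the reactant end of the path; unless something else is named they are given in electronic energy, in the gas phase, at ωB97M-V/def2-TZVP//B3LYP-D3(BJ)/def2-SVP. Along the way, the path runs in one stage. The step as a whole comes to a reaction energy in electronic energy between the minima at the two ends of the path at ωB97M-V/def2-TZVP//B3LYP-D3(BJ)/def2-SVP in the gas phase that comes to -48.1 kcal/mol. The climb comes out as a barrier of 20.7 kcal/mol in electronic energy above the minimum at the reactant end of the path at ωB97M-V/def2-TZVP//B3LYP-D3(BJ)/def2-SVP in the gas phase. The blind forecast of 27.0 kcal/mol for the barrier in electronic energy above the minimum at the reactant end of the path at ωB97M-V/def2-TZVP//B3LYP-D3(BJ)/def2-SVP in the gas phase was 6.3 kcal/mol too high.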